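At the reactant end of the path stands `[H]/[N:4]=[N:7]\C(N)=[CH:2]\O`, with every bond still as drawn. The molecule is a short chain. C2 carries a hydroxyl group and the hydrogen H2, and it is joined by a double bond to a carbon that bears an amino group. That same carbon is bonded to N7, and N7 is doubly bonded to N4, which holds a hydrogen of its own. The product is `[H]/[O+]=[C-:2]/C(=[NH2+])[NH:7][NH-:4]`. Reading one drawing against the other shows what has to happen. H2 leaves its carbon, so that C2-H2 breaks, and it arrives on the nitrogen, where N7-H2 forms. In the drawings N7-N4 drops to a single bond, as does the bond from C2 to the neighbouring carbon, while the bonds from C2 to the oxygen and from that neighbouring carbon to the amino nitrogen rise to double bonds. The product is drawn with separated formal charges: C2 and N4 are negative, while the oxygen and the amino nitrogen are positive. The hydrogen travels across the carbon that links C2 and N7, and the reacting atoms form a ring of four atoms at the transition state.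

The drawings leave several things open. How high is the barrier for such a shift? Where along the path does the transition state lie? Does the hydrogen let go of carbon and take hold of nitrogen in one motion or in sequence? And where do the atoms and the energy stand at the product end?

Two conventions are needed for what comes next. On energies, barriers are counted from the minimum at the reactant end of the path; unless something else is named they are given in electronic energy, in the gas phase, at B3LYP-D3(BJ)/def2-SVP. On the electronic description, the charges are IAO charges and the bond orders are of Wiberg's kind, in the IAO basis.

The thing to look at on the way up is the position of H2 between its two partners, read through both distances and both bond orders. In the computed path, 20% into the stretch of the path in which the bonds change, the electronic energy at B3LYP-D3(BJ)/def2-SVP in the gas phase stands at 32.4 kcal/mol above the minimum at the reactant end of the path; N7-H2 is 1.62 Å long (bond order 0.12), C2-H2 is 1.21 Å long (0.77).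

From here the hydrogen keeps moving across the four-membered ring, and the question of height can be taken up. The top of the path corresponds to a 51.2 kcal/mol barrier in electronic energy above the minimum at the reactant end of the path at B3LYP-D3(BJ)/def2-SVP in the gas phase. A single-point treatment on the same geometries yields a 55.1 kcal/mol barrier in electronic energy above the minimum at the reactant end of the path at ωB97M-V/def2-TZVP//B3LYP-D3(BJ)/def2-SVP in the gas phase. As for its location, the transition state comes at 52% of the stretch of the path in which the bonds change.

The next matter is the sequence of the two events at H2. According to the bond orders, along the path C2-H2 and N7-H2 change together. The calculation also finds that the path has a single stage.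

What remains is the far side of the saddle point. There the quantities of interest are the length of the new bond to nitrogen, the distance that now separates H2 from the carbon it has left, and the energy of the charge-separated arrangement relative to the starting minimum. Close to the product end, 98% into the stretch of the path in which the bonds change, the electronic energy at B3LYP-D3(BJ)/def2-SVP in the gas phase stands at 40.0 kcal/mol above the minimum at the reactant end of the path; N7-H2 is 1.04 Å long (bond order 0.78), C2-H2 is 2.00 Å long (0.07).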